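`Cl[C:8]#[N+:9][O-:6].Fc1ccc([C:2](c2ccccc2)=[S:7])cc1`

Five atoms make up the ring in which the bonds change: C8, N9 and O6 from one partner, C2 and S7 from the other. As drawn, the reaction is `Cl[C:8]#[N+:9][O-:6].Fc1ccc([C:2](c2ccccc2)=[S:7])cc1>>Fc1ccc([C@@:2]2(c3ccccc3)[O:6][N:9]=[C:8](Cl)[S:7]2)cc1`. As drawn, from left to right, this step is a 1,3-dipolar cycloaddition of a nitrile oxide to a thiocarbonyl group.

Read the left-hand side atom by atom. The small partner is a chain: C8 holds the chlorine and is triple-bonded to N9, N9 carries a formal plus charge, and O6, on the other end, carries a formal minus charge. The other partner has the thiocarbonyl group: C2 is double-bonded to S7 and also carries a phenyl ring and a fluorinated phenyl ring.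

Now the right-hand side. In the drawing the carbon end of the small partner ends up on sulfur, and its oxygen end on the carbon of the thiocarbonyl group. S7 stands between C2 and C8, and O6 stands between C2 and N9. Two bonds form, C8-S7 and O6-C2. No bond breaks as drawn. S7-C2 drops to a single bond, and C8-N9 is a double bond in the product as drawn. The chlorine stays on C8, and both rings stay on C2.

Both new bonds belong to the same ring, so their timing is worth following, and that takes some terms. By bond order is meant the Wiberg bond order in the IAO basis. Unless something else is named, an energy here is an electronic energy at B3LYP-D3(BJ)/def2-SVP in the gas phase and a barrier is counted from the complex of the two partners.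

Take the pairs C8 with S7 and O6 with C2, the atoms that end up bonded: at 1% of the stretch of the path in which the bonds change, the electronic energy at B3LYP-D3(BJ)/def2-SVP in the gas phase is 3.9 kcal/mol above the complex of the two partners, with C8-S7 at 2.74 Å (bond order 0.08), O6-C2 at 2.93 Å (0.03).

Where does the transition state lie? The transition state comes at 19% of the stretch of the path in which the bonds change. How high is it? The calculation puts it at a barrier of 5.8 kcal/mol in electronic energy above the complex of the two partners at B3LYP-D3(BJ)/def2-SVP in the gas phase. Beside that stands a barrier of 9.6 kcal/mol in electronic energy above the complex of the two partners at ωB97M-V/def2-TZVP//B3LYP-D3(BJ)/def2-SVP in the gas phase.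

How far have the bond changes come at that point? Judged by how far the bond changes have come at the transition state, 18% on average (under 40% early, over 60% late), the transition state is early; the per cent of the stretch says where it lies on the way, which is another measure. And which of the two new bonds has come further there? C8-S7 is further along than O6-C2 at the transition state.

Look again at C8 and S7, and at O6 and C2: at 25% of the stretch of the path in which the bonds change, the electronic energy at B3LYP-D3(BJ)/def2-SVP in the gas phase is 5.5 kcal/mol above the complex of the two partners, with C8-S7 at 2.33 Å (bond order 0.37), O6-C2 at 2.70 Å (0.13).

The point at 25% of that stretch is not the path's end: its energy stands 38.0 kcal/mol above the minimum at the product end of the path. For the whole step the calculation gives a reaction energy that comes to -32.5 kcal/mol in electronic energy between the minima at the two ends of the path at B3LYP-D3(BJ)/def2-SVP in the gas phase.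

Do C8-S7 and O6-C2 change together, or one after the other? Along the path O6-C2 lags behind C8-S7. C8-S7 reaches half of its change at 33% of the stretch of the path in which the bonds change, and O6-C2 reaches half of its change at 70% of that stretch. The path has a single stage. With the geometries unchanged, a better level, ωB97M-V/def2-TZVP, gives this step a reaction energy of -44.6 kcal/mol.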